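The structures of `C=C/[CH:7]=[N+:2](/C)[O-:8].COCC[C:6]#[CH:5]>>C=C[C@H:7]1[N:2](C)[O:8][C:6](CCOC)=[CH:5]1` put a vinyl group and one hydrogen on C7, the carbon doubly bonded to N2. N2 carries a methyl group and O8, and the drawing gives N2 a positive and O8 a negative formal charge. In the alkyne, C5 is the terminal carbon with one hydrogen, and C6 carries the two-carbon chain that ends in the methoxy group. The step drawn here, read from left to right, is a 1,3-dipolar cycloaddition of a nitrone to an alkyne. C7-C5 forms and O8-C6 forms, which closes a five-membered ring of C7, N2, O8, C6 and C5 in the product. C7-N2 drops to a single bond, and C5-C6 is drawn as a double bond in the product.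

The saddle point and the minima on both sides were optimised at B3LYP-D3(BJ)/def2-SVP in the gas phase, and every other level is a single point on those structures. At the saddle point the reacting atoms form a ring of five atoms. How high is the barrier to this ring closure at each level, and how much energy does the step release? Energies are given in electronic energy at B3LYP-D3(BJ)/def2-SVP in the gas phase and a barrier is counted from the separated molecules, unless something else is named.

What does each change of level do to the barrier? The dispersion term is the place to begin. At B3LYP-D3(BJ)/def2-SVP, in electronic energy, the D3(BJ) dispersion term lowers the barrier, counted from the separated molecules, by 9.3 kcal/mol. Next comes a level with another functional and another basis set. In electronic energy in the gas phase, the change from B3LYP-D3(BJ)/def2-SVP to M06-2X/6-31G(d)//B3LYP-D3(BJ)/def2-SVP raises the barrier, counted from the separated molecules, by 1.2 kcal/mol. The remaining level again has a functional and a basis set of its own. In electronic energy in the gas phase, the change from B3LYP-D3(BJ)/def2-SVP to ωB97X-D/def2-TZVP//B3LYP-D3(BJ)/def2-SVP raises the barrier, counted from the separated molecules, by 7.3 kcal/mol. The barriers themselves come next, in the same order of levels. Keeping the structures of the saddle point and of the minima on both sides as B3LYP-D3(BJ)/def2-SVP gave them, the barrier in electronic energy above the separated molecules in the gas phase is 11.0 kcal/mol at B3LYP-D3(BJ)/def2-SVP, 20.3 kcal/mol at B3LYP/def2-SVP, 12.2 kcal/mol at M06-2X/6-31G(d) and 18.3 kcal/mol at ωB97X-D/def2-TZVP.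

The two ends of the step remain, the separate partners and the ring product. For this change the calculation places a reaction energy of -43.8 kcal/mol at B3LYP-D3(BJ)/def2-SVP in the gas phase, in electronic energy, between the separate, relaxed molecules of the two sides. The same step carries a reaction energy of -36.0 kcal/mol at B3LYP/def2-SVP//B3LYP-D3(BJ)/def2-SVP in the gas phase, in electronic energy, between the separate, relaxed molecules of the two sides. Next comes a reaction energy of -50.8 kcal/mol at M06-2X/6-31G(d)//B3LYP-D3(BJ)/def2-SVP in the gas phase, in electronic energy, between the separate, relaxed molecules of the two sides, and then a reaction energy of -43.2 kcal/mol at ωB97X-D/def2-TZVP//B3LYP-D3(BJ)/def2-SVP in the gas phase, in electronic energy, between the separate, relaxed molecules of the two sides.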